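Reading the groups off the drawing, `O=[C:1]=[CH:6]Br.COCC[CH:7]=[O:9]>>COCC[C@@H:7]1[C@H:6](Br)[C:1](=O)[O:9]1`: C6 carries a bromine and one hydrogen and is double-bonded to C1, while C1 has no hydrogen or other substituent, just its two double bonds, one to C6 and one to an unlabelled oxygen. C7 is an aldehyde carbon. It holds one hydrogen and a methoxyethyl chain and is double-bonded to O9, which has no other neighbour.

The step drawn here, read from left to right, is a [2+2] cycloaddition of a ketene with a carbonyl compound to a beta-lactone.

The ketene partner is bromoketene: an oxygen, C1 and C6 in a row, with the bromine on the end carbon. Walking along the other partner from O9 gives C7, then two methylene groups, then the ether oxygen, then a methyl group. That ether oxygen carries no label, and no bond at it changes as drawn. The carbon-bromine bond also stands unchanged on both sides of the arrow.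

Each partner brings two neighbouring atoms to the reaction: C1 and C6 from the ketene, C7 and O9 from the aldehyde. Two bonds form between the partners. C6-C7 joins the bromine-bearing carbon to the aldehyde carbon, and C1-O9 joins the central ketene carbon to the aldehyde oxygen. C6-C1 drops to a single bond. C7-O9 drops to a single bond. The unlabelled oxygen stays double-bonded to C1.

The product is new in its four-membered ring of C1, C6, C7 and O9, with C1 as a ring carbonyl carbon. C6 and C7 are drawn as stereocentres, C6 with its bromine and C7 with its methoxyethyl chain.

Counted from the separated molecules: electronic energies, gas phase, geometries from B3LYP-D3(BJ)/def2-SVP throughout. This step's barrier reads 20.7 kcal/mol at B3LYP-D3(BJ)/def2-SVP and 26.1 kcal/mol at ωB97M-V/def2-TZVP, a move by +5.4 kcal/mol. Its class, 357 steps computed alike, has a median of +4.8 kcal/mol for that change, with eight of ten from +3.5 kcal/mol to +6.6 kcal/mol: this step lies inside that span. Add the class's median to a barrier at B3LYP-D3(BJ)/def2-SVP: in eight of ten or more of these steps the sum lay within 1.8 kcal/mol of the barrier at ωB97M-V/def2-TZVP; on a next step of the class allow for as much. For this step the sum is 25.5 kcal/mol and the barrier at ωB97M-V/def2-TZVP 26.1 kcal/mol: 0.6 kcal/mol apart, within the allowance.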